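`C[Se@:6](=[O:5])[CH2:7]/[CH:9]=[CH:2]/C(=O)C(F)(F)F`

Five atoms form the ring in which the bonds change at the transition state: C2, C9, C7, Se6 and O5. They stand in the reaction as drawn, `C[Se@:6](=[O:5])[CH2:7]/[CH:9]=[CH:2]/C(=O)C(F)(F)F>>C[Se:6][O:5][C@H:2](C(=O)C(F)(F)F)[CH:9]=[CH2:7]`. The step drawn here, read from left to right, is a [2,3]-sigmatropic rearrangement of an allylic sulfoxide or selenoxide (the Mislow-Evans type).

Reading the drawing from left to right, the selenium atom Se6 carries a methyl group, the oxygen O5 and the methylene carbon C7. C7 is joined to C9, and C9 is doubly bonded to C2, which bears a carbonyl group with a trifluoromethyl group on it. Around the ring, C2-O5 forms and C7-Se6 breaks. C9-C7 rises to a double bond, C2-C9 drops to a single bond and Se6-O5 drops to a single bond. The reactant has its stereocentre at Se6, the product at C2. The carbonyl group on C2 takes no part in the ring, and at the transition state it is s-trans.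

How high does this step stand, and what exactly is being quoted when one number is given for it? From which point is the climb counted, and at which level are the energies taken? What becomes of the number when the structures stay the same and only the level is exchanged?

A barrier is a difference between two points of one path, and its convention has to come with it. In this discussion, unless something else is named, an energy here is an electronic energy at ωB97M-V/def2-TZVP on geometries from B3LYP-D3(BJ)/def2-SVP in the gas phase and a barrier is counted from the minimum at the reactant end of the path. For this saddle point the calculation gives a barrier that comes to 17.3 kcal/mol in electronic energy above the minimum at the reactant end of the path at ωB97M-V/def2-TZVP//B3LYP-D3(BJ)/def2-SVP in the gas phase.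

That figure is one of several for the same saddle point. The geometries now stay in place, and the method that evaluates the energy on them is exchanged. Level after level on the same structures (the saddle point and the minima on both sides, from B3LYP-D3(BJ)/def2-SVP), the barrier in electronic energy above the minimum at the reactant end of the path in the gas phase reads 8.9 kcal/mol at B3LYP-D3(BJ)/def2-SVP, 13.6 kcal/mol at M06-2X/6-31G(d), 12.1 kcal/mol at PBE0-D3(BJ)/def2-SVP, 15.7 kcal/mol at PBE0-D3(BJ)/def2-TZVP and 17.3 kcal/mol at ωB97M-V/def2-TZVP.

The level that supplied the geometries serves as the reference for the others. Set against that reference, in electronic energy in the gas phase, the change from B3LYP-D3(BJ)/def2-SVP to M06-2X/6-31G(d)//B3LYP-D3(BJ)/def2-SVP raises the barrier, counted from the minimum at the reactant end of the path, by 4.7 kcal/mol. Next in the series, in electronic energy in the gas phase, the change from B3LYP-D3(BJ)/def2-SVP to PBE0-D3(BJ)/def2-SVP//B3LYP-D3(BJ)/def2-SVP raises the barrier, counted from the minimum at the reactant end of the path, by 3.2 kcal/mol. A third comparison stands beside these, and in electronic energy in the gas phase, the change from B3LYP-D3(BJ)/def2-SVP to PBE0-D3(BJ)/def2-TZVP//B3LYP-D3(BJ)/def2-SVP raises the barrier, counted from the minimum at the reactant end of the path, by 6.8 kcal/mol.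

The path ends at `[CH2:7]=[CH:9][C@H:2]([O:5][Se:6]C)C(=O)C(F)(F)F`, where O5 links Se6 to C2 and C7 is the methylene end of a new vinyl group. The step has a reaction energy that comes to -9.1 kcal/mol in electronic energy between the minima at the two ends of the path at B3LYP-D3(BJ)/def2-SVP in the gas phase. It also has a reaction energy that comes to -8.4 kcal/mol in electronic energy between the minima at the two ends of the path at ωB97M-V/def2-TZVP//B3LYP-D3(BJ)/def2-SVP in the gas phase.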